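In `C[C:4](=[O:1])[N:6](c1ccoc1)[Si:5](C)(C)C>>C/[C:4]([O:1][Si:5](C)(C)C)=[N:6]\c1ccoc1` the bond to be made is Si5-O1 and the bond to be broken is Si5-N6. The step drawn here, read from left to right, is a 1,3-shift of a silyl group from nitrogen to oxygen. The starting molecule is an amide whose nitrogen has no hydrogen. Its carbonyl carbon C4 bears a methyl group, a double bond to O1 and a single bond to N6. N6 has three neighbours: C4, the silicon Si5 and a furan ring, a five-membered ring with one oxygen atom. The furan is joined to N6 through a ring carbon that has no bond to the ring oxygen. Si5 carries three methyl groups besides its bond to N6. O1 and N6 are both bonded to C4, which stands between the two ends of the shift. In the product, N6-C4 rises to a double bond and C4-O1 drops to a single bond. O1 now bears Si5, and N6 has two neighbours, C4 and the furan ring. On geometries from B3LYP-D3(BJ)/def2-SVP throughout: electronic energies in the gas phase, with barriers from the reactant at its lowest located minimum. Between B3LYP-D3(BJ)/def2-SVP and B3LYP-D3(BJ)/def2-TZVP this step's barrier moves by -0.4 kcal/mol: from 17.8 kcal/mol to 17.4 kcal/mol. Its class, 185 steps computed alike, has a median of -0.5 kcal/mol for that change, with eight of ten from -0.9 kcal/mol to -0.2 kcal/mol: this step lies inside that span. In eight of ten or more of these steps the class's median, added to the barrier at B3LYP-D3(BJ)/def2-SVP, gave the barrier at B3LYP-D3(BJ)/def2-TZVP to within 0.4 kcal/mol: on a next step of the class computed alike allow for that much. Taken as it is, this step's barrier at B3LYP-D3(BJ)/def2-SVP misses the one at B3LYP-D3(BJ)/def2-TZVP by 0.4 kcal/mol; with the median added the sum reads 17.3 kcal/mol and misses by 0.1 kcal/mol: within the allowance. This step is itself among the 185 steps counted.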